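In the reactant `[H]/N=[CH:6]/C(N)=[N:8]/O` the carbon C6 carries three things: the hydrogen H6, a double bond to an imine nitrogen that bears a hydrogen of its own, and a single bond to the neighbouring carbon. That neighbouring carbon holds an amino group and is doubly bonded to N8, the oxime nitrogen, which carries a hydroxyl group. C6 and N8 are therefore separated by one carbon atom, and H6 sits on one end of this three-atom chain.

In the product `N=[C:6]=C(N)[NH:8]O` the former H6 is found on N8. Two bonds on the list of changes are involved: C6-H6 breaks and N8-H6 forms. The drawn structures show what goes along with this shift. N8 becomes a singly bonded nitrogen that carries the hydroxyl group and the former H6. C6 ends up without any hydrogen and is drawn with two double bonds, one to the imine nitrogen and one to the carbon that bears the amino group. The whole step reads `[H]/N=[CH:6]/C(N)=[N:8]/O>>N=[C:6]=C(N)[NH:8]O`.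

The saddle point of this hydrogen shift and the minima on both sides of it were optimised at B3LYP-D3(BJ)/def2-SVP in the gas phase; each further level enters as a single point on those optimised structures. Two questions are open. How high is the barrier for moving H6 from C6 to N8? By how much does the number differ when the same structures are evaluated at another level?

A convention comes ahead of the energies: barriers are counted from the minimum at the reactant end of the path; unless something else is named they are given in electronic energy, in the gas phase, at B3LYP-D3(BJ)/def2-SVP. For the hydrogen shift, the barrier in electronic energy above the minimum at the reactant end of the path in the gas phase, always with the saddle point and the minima on both sides as optimised at B3LYP-D3(BJ)/def2-SVP, comes to 66.4 kcal/mol at B3LYP-D3(BJ)/def2-SVP, 66.3 kcal/mol at B3LYP/def2-SVP, 69.0 kcal/mol at M06-2X/def2-TZVP and 67.8 kcal/mol at ωB97M-V/def2-TZVP.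

The energy of the product minimum relative to the reactant minimum is a separate matter. At the level of the geometry itself the computed value is a 56.3 kcal/mol reaction energy in electronic energy between the minima at the two ends of the path at B3LYP-D3(BJ)/def2-SVP in the gas phase. The second level gives a 56.3 kcal/mol reaction energy in electronic energy between the minima at the two ends of the path at B3LYP/def2-SVP//B3LYP-D3(BJ)/def2-SVP in the gas phase. The third level yields a 55.5 kcal/mol reaction energy in electronic energy between the minima at the two ends of the path at M06-2X/def2-TZVP//B3LYP-D3(BJ)/def2-SVP in the gas phase. The fourth level returns a 54.2 kcal/mol reaction energy in electronic energy between the minima at the two ends of the path at ωB97M-V/def2-TZVP//B3LYP-D3(BJ)/def2-SVP in the gas phase.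

What remains are the shifts of the barrier against the level of the geometry, taken in the same order of levels. As for the level that has the same basis set, going from B3LYP-D3(BJ)/def2-SVP to B3LYP/def2-SVP//B3LYP-D3(BJ)/def2-SVP, in electronic energy in the gas phase, moves the barrier, counted from the minimum at the reactant end of the path, by 0.1 kcal/mol, which counts as about the same. For the next level in the row, going from B3LYP-D3(BJ)/def2-SVP to M06-2X/def2-TZVP//B3LYP-D3(BJ)/def2-SVP, in electronic energy in the gas phase, raises the barrier, counted from the minimum at the reactant end of the path, by 2.5 kcal/mol. Finally, going from B3LYP-D3(BJ)/def2-SVP to ωB97M-V/def2-TZVP//B3LYP-D3(BJ)/def2-SVP, in electronic energy in the gas phase, raises the barrier, counted from the minimum at the reactant end of the path, by 1.4 kcal/mol.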